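Look at the two structures as drawn before you think about any energy. In `C[N-:8][N+:3]#[C:2]C(F)(F)F` the chain C2, N3, N8 has a trifluoromethyl group on C2 and a methyl group on N8, with the positive charge drawn on N3 and the negative charge on N8. In `[CH2:7]=[CH:9]COC` the double bond joins C9 and C7. C9 carries a methoxymethyl group, and C7 is a bare methylene end.

What can these two molecules do? C2 and N8 each need a carbon of the double bond, and there are two ways to share them out. The substituted carbon at carbon path forms C2-C9 and N8-C7: `C[N-:8][N+:3]#[C:2]C(F)(F)F.COC[CH:9]=[CH2:7]>>COC[C@@H:9]1[C:2](C(F)(F)F)=[N:3][N:8](C)[CH2:7]1`. The substituted carbon at nitrogen path forms C2-C7 and N8-C9: `C[N-:8][N+:3]#[C:2]C(F)(F)F.COC[CH:9]=[CH2:7]>>COC[C@H:9]1[N:8](C)[N:3]=[C:2](C(F)(F)F)[CH2:7]1`. Each path closes a ring of five atoms, C2-N3 drops from a triple to a double bond, and C7-C9 drops to a single bond. In one ring the carbon bearing the methoxymethyl group stands next to C2, and in the other it stands next to N8.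

Which pairing would you pick from the drawing alone? The forecaster reasoned that C2 would carry the larger orbital coefficient of its chain. It thought that C7 would carry the larger coefficient of the double bond, and it pictured C7 as the open end too. The forecaster argued that matching the two large coefficients should favour C2-C7, which would leave N8 to bond to C9. On the rival path the trifluoromethyl group and the methoxymethyl group would meet at the forming bond, and the orbital match would be poorer. The forecaster expected that the substituted carbon at nitrogen path would have the lower barrier, and it guessed a figure for the gap.

Energies are given in electronic energy at ωB97M-V/def2-TZVP//B3LYP-D3(BJ)/def2-SVP in the gas phase, unless something else is named, and a barrier is counted from the separated molecules. Turning to the two barriers, the blind forecast that the substituted carbon at nitrogen path would have the lower barrier holds: the barrier in electronic energy above the separated molecules at ωB97M-V/def2-TZVP//B3LYP-D3(BJ)/def2-SVP in the gas phase on the substituted carbon at carbon path, 7.2 kcal/mol, is higher than that on the substituted carbon at nitrogen path, 5.8 kcal/mol. The blind forecast of 3.0 kcal/mol for the gap by which the substituted carbon at nitrogen path would lie below the other, both barriers taken in electronic energy above the separated molecules at ωB97M-V/def2-TZVP//B3LYP-D3(BJ)/def2-SVP in the gas phase, came out 1.6 kcal/mol too large, which counts as a hit. The substituted carbon at nitrogen path is favoured over the substituted carbon at carbon path, of the paths computed, and the barrier in electronic energy above the separated molecules at ωB97M-V/def2-TZVP//B3LYP-D3(BJ)/def2-SVP in the gas phase of the substituted carbon at carbon path lies 1.4 kcal/mol above that of the substituted carbon at nitrogen path.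

Now follow each path to its transition state, where the reacting atoms form a ring of five atoms. Bond orders are Wiberg bond orders in the IAO basis, at B3LYP-D3(BJ)/def2-SVP. The transition state is early in both paths. How far have the new bonds come? Take the pairing of C2 with C9. C2-C9 stands at 23% of its change in bond order at the transition state of the substituted carbon at carbon path, and N8-C7 stands at 21% of its change in bond order. Now take the pairing of C2 with C7. C2-C7 stands at 25% of its change in bond order at the transition state of the substituted carbon at nitrogen path, and N8-C9 stands at 17% of its change in bond order. Set side by side, the mean share of their change in bond order that the two forming bonds have made at the transition state of the substituted carbon at nitrogen path, 21%, and that at the transition state of the substituted carbon at carbon path, 22%, are about the same.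

And how evenly do the two forming bonds move on each path? The synchronicity at the transition state of the substituted carbon at nitrogen path, 0.82, is smaller than that at the transition state of the substituted carbon at carbon path, 0.94.

What about the two rings at the end of the paths? For these products, the reaction energy in electronic energy between the separate, relaxed molecules of the two sides at ωB97M-V/def2-TZVP//B3LYP-D3(BJ)/def2-SVP in the gas phase on the substituted carbon at carbon path, -74.7 kcal/mol, is higher than that on the substituted carbon at nitrogen path, -76.8 kcal/mol. The level that supplied the geometries gives its own pair of barriers: the barrier in electronic energy above the separated molecules at B3LYP-D3(BJ)/def2-SVP in the gas phase on the substituted carbon at carbon path, 2.0 kcal/mol, is higher than that on the substituted carbon at nitrogen path, 0.3 kcal/mol.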